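The ethyl member: `CC[CH:6]=[C:9]=O.CC[C:8](C)=[C:2]=O>>CC[C@@H:6]1[C:9](=O)[C@:8](C)(CC)[C:2]1=O`
The methoxy member: `CO[CH:6]=[C:9]=O.CC[C:8](C)=[C:2]=O>>CC[C@:8]1(C)[C:9](=O)[C@H:6](OC)[C:2]1=O`
The two reactions shown share their class: either one, taken from left to right as drawn, is a [2+2] cycloaddition of two ketenes to a cyclobutane-1,3-dione.

Single change: the ethyl member has an ethyl group on C6, and the methoxy member has a methoxy group there, attached through its oxygen. Left-hand side of each: two separate ketenes. In one, C6 is doubly bonded to C9, which is doubly bonded to its oxygen; C6 also carries a hydrogen and the varied group. In the other, C8 is doubly bonded to C2, which is doubly bonded to its oxygen; C8 also carries a methyl and an ethyl group. Right-hand side of each: one molecule built on a four-membered ring. Going round it: C6, C9, C8, C2, then back to C6, with carbonyl groups at C9 and C2. New on the right-hand side: C6-C2 and C9-C8, the two bonds that link the ketenes. C6-C9 drops to a single bond, and C8-C2 drops to a single bond. Position of the varied group: directly on C6 on both sides, an atom whose bonds change. C6 starts as a ketene end and finishes as a ring carbon between C9 and C2.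

Lower means further towards the negative; at 1.0 kcal/mol or less apart, two reaction energies are too close to call; neither the kind of energy nor the medium changes: each number is an electronic reaction energy in the gas phase; the four numbers rest on the structures optimised at B3LYP-D3(BJ)/def2-SVP; one definition serves both members: right-hand side less left-hand side, taken between the separate, relaxed molecules of the two sides.

For the reaction energy at B3LYP-D3(BJ)/def2-SVP the calculation returns -32.8 kcal/mol for the ethyl member and -36.4 kcal/mol for the methoxy member; the two differ by 3.6 kcal/mol, with the methoxy member the lower.

The reaction energies at ωB97M-V/def2-TZVP are -32.7 kcal/mol (the ethyl member) and -37.0 kcal/mol (the methoxy member); the difference comes to 4.3 kcal/mol, and the lower value belongs to the methoxy member.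

Run the methoxy member's reaction forwards and the ethyl member's backwards, on paper: the energy of that exchange is the methoxy member's reaction energy less the ethyl member's.

Putting ωB97M-V/def2-TZVP in place of B3LYP-D3(BJ)/def2-SVP shifts the ethyl member's reaction energy by +0.1 kcal/mol and the methoxy member's by -0.6 kcal/mol; the difference reads -3.6 kcal/mol at B3LYP-D3(BJ)/def2-SVP and -4.3 kcal/mol at ωB97M-V/def2-TZVP and so changes by 0.7 kcal/mol.

Within the class (31 counted pairs from 32 reactions), a reaction energy shifts by 0.6 kcal/mol in the median, a difference by 0.7 kcal/mol (sizes only); eight in ten differences change by 1.4 kcal/mol at most; for the 25 pairs that can be ranked at B3LYP-D3(BJ)/def2-SVP, the ranking at ωB97M-V/def2-TZVP is the same in 24, reversed in none and too close to call in 1; this pair was itself counted for the class.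

If a further pair from the class is to be judged, take the difference as it stands at B3LYP-D3(BJ)/def2-SVP and use that value at ωB97M-V/def2-TZVP: eight pairs out of ten stay within 1.4 kcal/mol; the ranking is kept in 24 of 25 ranked pairs; in this class one reaction energy alone shifts no more than a difference changes: 0.6 kcal/mol against 0.7 kcal/mol in the median; what is measured is the change of level, not the error of either level.

This pair's own difference changes by 0.7 kcal/mol between the two settings, within the rule's 1.4 kcal/mol; and the methoxy member keeps the lower reaction energy from B3LYP-D3(BJ)/def2-SVP to ωB97M-V/def2-TZVP.

How often such an estimate holds was counted on some computed cases of the class; for further cases it may hold less often.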